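`CSc1ccc([N:9]=[N+:6]=[N-:4])cc1.[CH2:2]=[CH2:5]`

The bonds change within a ring of five atoms: N9, N6 and N4 of the azide, and C2 and C5 of the alkene. The reaction as drawn is `CSc1ccc([N:9]=[N+:6]=[N-:4])cc1.[CH2:2]=[CH2:5]>>CSc1ccc([N:9]2[N:6]=[N:4][CH2:5][CH2:2]2)cc1`. As drawn, from left to right, this step is a 1,3-dipolar cycloaddition of an azide to an alkene. N9 carries the aryl ring, which has a methylthio group in the para position, and N4 is the terminal nitrogen of the azide. N6 stands between them with a formal positive charge, and N4 has the formal negative charge. C2 and C5 are the two methylene ends of the alkene, alike as drawn. Two bonds form, N9-C2 and N4-C5. N9-N6 drops to a single bond, and C2-C5 drops to a single bond. In the product as drawn, N9 is bound to the aryl ring, to N6 and to C2, while N4 is bound to N6 and to C5. The aryl group thus stands on a five-membered ring of three nitrogen atoms and two carbon atoms, and no atom of that ring carries a formal charge. The drawing fixes all of this and leaves open how high the path climbs and where on it the transition state lies.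

Here the level is B3LYP-D3(BJ)/def2-SVP in the gas phase, energies are told in electronic energy and a barrier is measured from the complex of the two partners, save where something else is named. The bond orders are of Wiberg's kind, in the IAO basis. The pairs of atoms to watch are N9 with C2 and N4 with C5. 23% of the way along the stretch of the path in which the bonds change, the electronic energy at B3LYP-D3(BJ)/def2-SVP in the gas phase lies 13.3 kcal/mol above the complex of the two partners; N9-C2 measures 2.36 Å (bond order 0.13), N4-C5 measures 2.40 Å (0.14).

Where does the transition state lie? 46% of the stretch of the path in which the bonds change lies before the transition state. And by the change in bond order? The two forming bonds have made 35% of their change in bond order at the transition state, on average: by that measure (under 40% early, over 60% late) it is early; where it lies on the way, in per cent of the stretch, is another measure. How high does it stand? The climb to it comes out as a barrier of 17.2 kcal/mol in electronic energy above the complex of the two partners at B3LYP-D3(BJ)/def2-SVP in the gas phase. Beside that stands a barrier of 22.2 kcal/mol in electronic energy above the complex of the two partners at ωB97M-V/def2-TZVP//B3LYP-D3(BJ)/def2-SVP in the gas phase. The path runs in one stage.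

Further along the stretch, the same two pairs come into view again: N9 with C2, N4 with C5. 96% of the way along the stretch of the path in which the bonds change, the electronic energy at B3LYP-D3(BJ)/def2-SVP in the gas phase lies 13.0 kcal/mol below the complex of the two partners; N9-C2 measures 1.64 Å (bond order 0.88), N4-C5 measures 1.57 Å (0.94). The point at 96% of that stretch is not the path's end: its energy stands 11.9 kcal/mol above the minimum at the product end of the path. The calculation gives a reaction energy that comes to -24.9 kcal/mol in electronic energy between the minima at the two ends of the path at B3LYP-D3(BJ)/def2-SVP in the gas phase.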